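`C/[CH:8]=[N:7]\C(N)=O`

The ring of atoms in which the bonds change is a ring of three atoms at the saddle point, C8, N7 and H8, in the reaction `C/[CH:8]=[N:7]\C(N)=O>>C/[C-:8]=[NH+:7]\C(N)=O`. In this step a hydrogen-nitrogen bond forms and a carbon-hydrogen bond breaks; the steps of its class, steps that start from one molecule, taken from two public data sets and computed anew, all share this pattern of bonds between the same elements. Of a structure only the changing bonds, and which of them have an atom in common, decide on membership; 9 non-hydrogen atoms is the largest member's size. The reactant is an open-chain imine with no formal charge on any atom. Its carbon end, C8, has three neighbours: the carbon of a methyl group, the hydrogen H8 and N7, to which it is joined by a double bond. The nitrogen N7 has two neighbours and holds no hydrogen: besides C8 it bears a carbamoyl group, whose carbonyl carbon carries a doubly bonded oxygen and a terminal amino group. The N7-H8 bond forms and the C8-H8 bond breaks in the same step. Both changes concern the same hydrogen, and the two atoms between which it passes are directly bonded to each other, within one molecule. The product is new in its two formal charges, which stand on adjacent atoms: C8, now without a hydrogen, bears the methyl group and a formal negative charge, while N7, now with three neighbours, bears the former H8, the carbamoyl group and a formal positive charge. Both structures are neutral overall. Measured from the minimum at the reactant end of the path, the two barriers share one level, B3LYP-D3(BJ)/def2-SVP, which also gave geometries and harmonic frequencies; the gas counts as ideal, 1 atm, 298.15 K; in this class one molecule passes through the saddle point. A free energy of activation holds more than the electronic barrier: the changes in zero-point energy and thermal enthalpy, and the entropy change times minus the temperature. A correction of -5.1 kcal/mol leads from this step's barrier of 82.2 kcal/mol in electronic energy to 77.1 kcal/mol in free energy. -0.8 kcal/mol is the entropy term by itself: translation and nearly all rotation of the single molecule carry through to the saddle point unchanged. The class is counted over 197 steps: their median correction is -3.7 kcal/mol, and four in five of them fall between -4.4 kcal/mol and -3.0 kcal/mol; the step told here lies under that range. An estimate for a further step of the class: its electronic barrier with 3.7 kcal/mol taken off, give or take 0.7 kcal/mol; at least four counted steps in five bear that out. Here: 78.5 kcal/mol with the median correction, 77.1 kcal/mol by the calculation: 1.4 kcal/mol apart, outside the margin.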